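`CC(=O)O/[CH:3]=[CH:1]/[CH:2]=[CH2:6].N#C/[CH:4]=[CH:9]/Cl`

I start with the ring. At the saddle point six reacting atoms close a loop: C3, C1, C2, C6, C4, C9. The shape there is endo.

Where do these atoms come from? The diene is `CC(=O)O/[CH:3]=[CH:1]/[CH:2]=[CH2:6]`. It carries an acetoxy group on C3, and C6 is its methylene end. The partner is `N#C/[CH:4]=[CH:9]/Cl`. It has the cyano group on C4 and the chlorine on C9.

Now I walk round the loop. C6-C4 forms. C3-C9 forms. That makes two new bonds, one at each end of the diene. Inside the diene, C2-C1 rises to a double bond. C6-C2 drops to a single bond. C1-C3 drops to a single bond. In the partner, C4-C9 drops to a single bond. I write down the outcome and check it: `CC(=O)O[C@H]1C=CC[C@@H](C#N)[C@@H]1Cl`. The acetoxy carbon is next to the chlorine carbon, and the cyano carbon is next to the methylene. Good.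

The structures tell me which bonds change. They are silent on the height of the climb. So I need an energy, and with it a convention. Here the level is B3LYP-D3(BJ)/def2-SVP in the gas phase and the energies are given in electronic energy, unless something else is named; a barrier is counted from the separated molecules. The saddle point and the minima on both sides were optimised at that level. Every other level is a single point on those geometries.

How high is the barrier at the geometry's own level? What do the two other levels give for the same step? How far does each number differ from the first? I leave all three questions open and take the levels one by one.

The geometry's own level comes first, and the calculation finds a barrier in electronic energy above the separated molecules at B3LYP-D3(BJ)/def2-SVP in the gas phase that comes to 13.8 kcal/mol. Next I take the level that shares its functional, and there I get a barrier in electronic energy above the separated molecules at B3LYP/6-31G(d)//B3LYP-D3(BJ)/def2-SVP in the gas phase that comes to 25.4 kcal/mol. The remaining level yields a barrier in electronic energy above the separated molecules at PBE0-D3(BJ)/def2-TZVP//B3LYP-D3(BJ)/def2-SVP in the gas phase that comes to 15.7 kcal/mol.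

The reaction energy is a separate matter. The computed values begin with a -43.8 kcal/mol reaction energy in electronic energy between the separate, relaxed molecules of the two sides at B3LYP-D3(BJ)/def2-SVP in the gas phase. Then comes a -34.3 kcal/mol reaction energy in electronic energy between the separate, relaxed molecules of the two sides at B3LYP/6-31G(d)//B3LYP-D3(BJ)/def2-SVP in the gas phase. The list ends with a -47.0 kcal/mol reaction energy in electronic energy between the separate, relaxed molecules of the two sides at PBE0-D3(BJ)/def2-TZVP//B3LYP-D3(BJ)/def2-SVP in the gas phase.

Now the shifts of the barrier, in the same order. In electronic energy in the gas phase, the change from B3LYP-D3(BJ)/def2-SVP to B3LYP/6-31G(d)//B3LYP-D3(BJ)/def2-SVP raises the barrier, counted from the separated molecules, by 11.6 kcal/mol. In electronic energy in the gas phase, the change from B3LYP-D3(BJ)/def2-SVP to PBE0-D3(BJ)/def2-TZVP//B3LYP-D3(BJ)/def2-SVP raises the barrier, counted from the separated molecules, by 1.8 kcal/mol.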